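Take the structures as drawn and see what sits on the reacting atoms: `N#Cc1cccc(/[CH:6]=[CH:3]\[CH2:2][O:7][C:4]#[N:1])c1>>N#Cc1cccc([C@H:6]([N:1]=[C:4]=[O:7])[CH:3]=[CH2:2])c1`. C6 carries the aryl ring with its cyano group and is double-bonded to C3. C2 is a methylene end that holds O7, and O7 is bonded to C4, which is joined to N1 by a triple bond. As drawn, from left to right, this step is a [3,3]-sigmatropic rearrangement of an allylic cyanate or thiocyanate to an isocyanate or isothiocyanate. What changes can be read off the drawing. N1-C6 forms and O7-C2 breaks, while C3-C6 drops to a single bond, N1-C4 drops to a double bond, and C2-C3 and C4-O7 rise to double bonds. At the transition state N1, C4, O7, C2, C3 and C6 form a ring of six atoms.

What would you predict from this alone? The forecaster reasoned that N1 would be a good nucleophile. It reasoned that the isocyanate would be much more stable than the cyanate, so the step should be strongly downhill with an easy barrier. The forecaster also reasoned that the alkene would lose its conjugation with the ring, and that this loss should lift the barrier slightly. It judged the barrier from the balance of these two effects. The forecaster pictured a somewhat charge-separated transition state, with partial positive character on the allyl fragment. On that picture O7-C2 should change earlier along the path than N1-C6. A downhill step should keep the transition state from being late. The stretching of the carbon-oxygen bond should keep it from being very early, which would place it central. The forecaster pictured a single concerted event, so the path would run in one stage.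

Now let us walk the path. What follows is electronic energy at B3LYP-D3(BJ)/def2-SVP in the gas phase, with each barrier counted from the minimum at the reactant end of the path, wherever nothing else is named. Charges are IAO charges and bond orders are Wiberg bond orders in the IAO basis. Put your eye on N1-C6 and O7-C2: 25% of the way along the stretch of the path in which the bonds change, the electronic energy at B3LYP-D3(BJ)/def2-SVP in the gas phase lies 13.6 kcal/mol above the minimum at the reactant end of the path; N1-C6 measures 2.57 Å (bond order 0.12), O7-C2 measures 1.98 Å (0.39).

Where does the transition state lie? The transition state comes at 29% of the stretch of the path in which the bonds change. The blind forecast that the transition state would be central does not hold: early or late is judged here by the bond orders: on average the two forming and breaking bonds have come 38% of their way at the transition state (early under 40%, late over 60%), which makes it early; the place on the way, in per cent of the stretch, is a second measure.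

How high is the pass? The calculation gives a barrier that comes to 19.2 kcal/mol above the minimum at the reactant end of the path, in electronic energy at ωB97M-V/def2-TZVP//B3LYP-D3(BJ)/def2-SVP in the gas phase. Beside it stands a barrier that comes to 13.8 kcal/mol above the minimum at the reactant end of the path, in electronic energy at B3LYP-D3(BJ)/def2-SVP in the gas phase. The blind forecast of 22.0 kcal/mol for the barrier in electronic energy above the minimum at the reactant end of the path at B3LYP-D3(BJ)/def2-SVP in the gas phase lies 8.2 kcal/mol over the calculated value.

Do the two drawn bonds change together or one after the other? The blind forecast that O7-C2 would change before N1-C6 along the path holds: along the path N1-C6 lags behind O7-C2. O7-C2 reaches half of its change at 23% of the stretch of the path in which the bonds change, and N1-C6 reaches half of its change at 63% of that stretch.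

As for the course of the change as a whole, the blind forecast that the path would run in one stage holds: along the path the bonds change in one stage.

Watch N1-C6 and O7-C2 once more: 97% of the way along the stretch of the path in which the bonds change, the electronic energy at B3LYP-D3(BJ)/def2-SVP in the gas phase lies 15.4 kcal/mol below the minimum at the reactant end of the path; N1-C6 measures 1.52 Å (bond order 0.88), O7-C2 measures 2.83 Å (0.01). The point at 97% of that stretch is not the path's end: its energy stands 13.1 kcal/mol above the minimum at the product end of the path. The step has a -28.5 kcal/mol reaction energy between the minima at the two ends of the path, in electronic energy at B3LYP-D3(BJ)/def2-SVP in the gas phase.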